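Which ring of atoms holds the bonds that change in `CC[S@@:9]([S:3][CH2:4]C)=[O:6]>>C[CH:4]=[S:3].CC[S:9][OH:6]`?

The step drawn here, read from left to right, is a syn elimination of a thiosulfinate over five centres, giving a thiocarbonyl compound and a sulfenic acid.

The reacting atoms at the saddle point form a ring of five: H4, C4, S3, S9 and O6.

What sits at these atoms in the reactant? S9 bears an ethyl group, a double bond to O6 and a single bond to S3, and it is drawn as a stereocentre. S3 links S9 to C4. C4 bears a methyl group, H4 and one further hydrogen.

Which bonds change, and what is new in the products? S3-S9 breaks and the molecule parts in two. H4-C4 breaks and H4-O6 forms. C4-S3 rises to a double bond in `C[CH:4]=[S:3]`, where S3 now bears C4 alone. S9-O6 drops to a single bond in `CC[S:9][OH:6]`, where O6 now bears the former H4 and S9.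

In this class one molecule passes through the saddle point; level, geometries and harmonic frequencies: B3LYP-D3(BJ)/def2-SVP; an ideal gas, 298.15 K, 1 atm; barriers count from the reactant at its lowest located minimum.

A free energy of activation holds more than the electronic barrier: the changes in zero-point energy and thermal enthalpy, and the entropy change times minus the temperature.

A correction of -2.9 kcal/mol leads from this step's barrier of 17.6 kcal/mol in electronic energy to 14.7 kcal/mol in free energy.

32 steps counted for the class: a median correction of -3.3 kcal/mol, four in five between -3.8 kcal/mol and -2.8 kcal/mol; this step's correction lies inside that range.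

To estimate a further step of this class, take 3.3 kcal/mol off its electronic barrier and expect to be within 0.5 kcal/mol, as for at least four in five counted steps.

On this step the rule predicts 14.3 kcal/mol, the calculation finds 14.7 kcal/mol, 0.4 kcal/mol away, inside the margin. A basis as small as def2-SVP describes oxidised sulfur poorly. This step's electronic barrier is better taken from ωB97M-V/def2-TZVP, which on the same geometries gives 27.8 kcal/mol.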